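`Cl[C:7]1=[CH:6][CH:4]=[CH:9]CC1.CC[C:5]#[C:3]C(=O)OC`

The bonds to be made are C7-C3 and C9-C5, and the whole change is drawn in `Cl[C:7]1=[CH:6][CH:4]=[CH:9]CC1.CC[C:5]#[C:3]C(=O)OC>>CC[C:5]1=[C:3](C(=O)OC)[C@@:7]2(Cl)CC[C@@H:9]1[CH:4]=[CH:6]2`. C7 carries the chlorine in the six-membered ring of `Cl[C:7]1=[CH:6][CH:4]=[CH:9]CC1`, and C9 stands at the other end of its two conjugated double bonds. In `CC[C:5]#[C:3]C(=O)OC`, C3 carries the ester group and C5 the ethyl group. Around the new bonds, C7-C6 drops to a single bond, C4-C9 drops to a single bond, and C6-C4 rises to a double bond, while C3-C5 goes from a triple to a double bond. The product `CC[C:5]1=[C:3](C(=O)OC)[C@:7]2(Cl)[CH:6]=[CH:4][C@H:9]1CC2` is bicyclic, with C7 and C9 as its bridgeheads.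

What structures does the calculation work with? The saddle point and the minima on both sides were optimised at B3LYP-D3(BJ)/def2-SVP in gas phase. At that saddle point the reacting atoms C7, C6, C4, C9, C5 and C3 form a ring of six atoms.

What kind of step is this? The step drawn here, read from left to right, is a Diels-Alder reaction with an alkyne as the dienophile. Turning an acyl group about its bond to the alkyne carbon can give more than one saddle point, and only one of them is given here, so its barrier is not shown to be the lowest; in a check of twelve reactions of ester and ketone alkynes (b3lyp-d3bj with def2-svp, three starts each, one group turned) two or three were found, the next about as high as the lowest on ten.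

Two questions remain open. How far does the barrier of this one saddle point differ from one level to another, with the structures held as they are? And how far does the reaction energy differ?

Take the barrier, and with it the convention for every energy here. Energies are given in electronic energy at B3LYP-D3(BJ)/def2-SVP in the gas phase and a barrier is counted from the separated molecules, unless something else is named. The other three levels are single points on the same structures. The basis set comes up for change at the outset. From B3LYP-D3(BJ)/def2-SVP to B3LYP-D3(BJ)/def2-TZVP//B3LYP-D3(BJ)/def2-SVP the barrier, counted from the separated molecules, rises by 4.4 kcal/mol; both barriers are in electronic energy in the gas phase. Next comes another functional on the original basis set. From B3LYP-D3(BJ)/def2-SVP to PBE0-D3(BJ)/def2-SVP//B3LYP-D3(BJ)/def2-SVP the barrier, counted from the separated molecules, falls by 1.2 kcal/mol; both barriers are in electronic energy in the gas phase. The remaining level differs in both its functional and its basis set. From B3LYP-D3(BJ)/def2-SVP to M06-2X/6-311+G(d,p)//B3LYP-D3(BJ)/def2-SVP the barrier, counted from the separated molecules, rises by 5.2 kcal/mol; both barriers are in electronic energy in the gas phase.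

What are the barriers themselves? For the geometry's own level, the step has a barrier of 12.3 kcal/mol in electronic energy above the separated molecules at B3LYP-D3(BJ)/def2-SVP in the gas phase. The single point with the other basis set yields a barrier of 16.7 kcal/mol in electronic energy above the separated molecules at B3LYP-D3(BJ)/def2-TZVP//B3LYP-D3(BJ)/def2-SVP in the gas phase. With the other functional, the calculation finds a barrier of 11.1 kcal/mol in electronic energy above the separated molecules at PBE0-D3(BJ)/def2-SVP//B3LYP-D3(BJ)/def2-SVP in the gas phase. The level that differs in both parts of its name comes to a barrier of 17.5 kcal/mol in electronic energy above the separated molecules at M06-2X/6-311+G(d,p)//B3LYP-D3(BJ)/def2-SVP in the gas phase.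

Now the reaction energies, taken in the same order. The geometry's own level has a -50.2 kcal/mol reaction energy in electronic energy between the separate, relaxed molecules of the two sides at B3LYP-D3(BJ)/def2-SVP in the gas phase. The single point with the other basis set has a -41.3 kcal/mol reaction energy in electronic energy between the separate, relaxed molecules of the two sides at B3LYP-D3(BJ)/def2-TZVP//B3LYP-D3(BJ)/def2-SVP in the gas phase. The other functional has a -59.5 kcal/mol reaction energy in electronic energy between the separate, relaxed molecules of the two sides at PBE0-D3(BJ)/def2-SVP//B3LYP-D3(BJ)/def2-SVP in the gas phase. The remaining level closes the series with a -48.9 kcal/mol reaction energy in electronic energy between the separate, relaxed molecules of the two sides at M06-2X/6-311+G(d,p)//B3LYP-D3(BJ)/def2-SVP in the gas phase.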